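A: Start at selenium in `C[Se@:10](=[O:2])[C:5](C)(C(C(F)F)C(F)F)[CH3:9]`. Se10 carries a methyl group and the oxygen O2, and its third bond goes to C5. C5 bears two methyl groups, one of them C9, and a further carbon that holds one hydrogen and two difluoromethyl groups.

B: And the drawing with the other labels?

A: `C[Se@@:10](=[O:2])[C:5](C)(C)[CH:6](C(F)F)C(F)F` has the same connectivity and marks that further carbon as C6, whose hydrogen we call H6. In the drawing we began with, the methyl carbon C9 is marked instead, and we call the hydrogen that leaves it H9. The drawings are mirror images of each other, but either enantiomer can take either path.

B: What has to change on each path?

A: The methyl hydrogen path is `C[Se@:10](=[O:2])[C:5](C)(C(C(F)F)C(F)F)[CH3:9]>>C[Se:10][OH:2].C[C:5](C(C(F)F)C(F)F)=[CH2:9]`. Here H9-O2 forms, H9-C9 breaks and C5-Se10 breaks, and C9-C5 rises to a double bond while Se10-O2 drops to a single bond. The methine hydrogen path is `C[Se@@:10](=[O:2])[C:5](C)(C)[CH:6](C(F)F)C(F)F>>C[Se:10][OH:2].C[C:5](C)=[C:6](C(F)F)C(F)F`. Here H6-O2 forms, H6-C6 breaks and C5-Se10 breaks, and C6-C5 rises to a double bond while Se10-O2 drops to a single bond. Each path forms one bond and breaks two, as drawn.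

B: Where do the two paths end?

A: Both release `C[Se]O`. The alkene `[CH2:9]=[C:5](C)C(C(F)F)C(F)F` keeps one methyl group on C5, beside the carbon with both difluoromethyl groups. The alkene `C[C:5](C)=[C:6](C(F)F)C(F)F` has two methyl groups on C5 and both difluoromethyl groups on C6.

B: What would one expect from the structures alone?

A: The forecaster reasoned that the two difluoromethyl groups on C6 would acidify H6 relative to a methyl hydrogen. The forecaster thought that a tertiary carbon-hydrogen bond would be intrinsically weaker than a methyl one. It argued that the forming double bond with four substituents would enjoy more stabilisation than the one on the methyl side.

B: Would anything work against that?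

A: The forecaster argued that the two difluoromethyl groups would stand against the methyl groups on C5 and raise the methine barrier. The forecaster judged that the other effects would outweigh this and that the methine hydrogen path would have the lower barrier, and it guessed a size for the gap. Unless something else is named, barriers are counted from the reactant at its lowest located minimum and given in electronic energy, in the gas phase, at ωB97M-V/def2-TZVP//B3LYP-D3(BJ)/def2-SVP. On the order of the two barriers, the blind forecast that the methine hydrogen path would have the lower barrier holds: the barrier in electronic energy above the reactant at its lowest located minimum at ωB97M-V/def2-TZVP//B3LYP-D3(BJ)/def2-SVP in the gas phase on the methyl hydrogen path, 24.7 kcal/mol, is higher than that on the methine hydrogen path, 18.9 kcal/mol. The blind forecast of 3.0 kcal/mol for the gap by which the methine hydrogen path would lie below the other, both barriers taken in electronic energy above the reactant at its lowest located minimum at ωB97M-V/def2-TZVP//B3LYP-D3(BJ)/def2-SVP in the gas phase, came out 2.8 kcal/mol too small.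

B: And the gap itself?

A: The barrier in electronic energy above the reactant at its lowest located minimum at ωB97M-V/def2-TZVP//B3LYP-D3(BJ)/def2-SVP in the gas phase of the methine hydrogen path lies 5.8 kcal/mol below that of the methyl hydrogen path. The methine hydrogen path is favoured over the methyl hydrogen path, of the paths computed. Beside that pair stands a second one: the barrier in electronic energy above the reactant at its lowest located minimum at B3LYP-D3(BJ)/def2-SVP in the gas phase on the methine hydrogen path, 12.7 kcal/mol, is lower than that on the methyl hydrogen path, 17.0 kcal/mol.

B: What about the two sides as separate molecules?

A: For those, the reaction energy in electronic energy between the separate, relaxed molecules of the two sides at ωB97M-V/def2-TZVP//B3LYP-D3(BJ)/def2-SVP in the gas phase on the methyl hydrogen path, -1.6 kcal/mol, and that on the methine hydrogen path, -1.2 kcal/mol, are about the same.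

B: How far have the bonds come at each saddle point?

A: By bond order is meant the Wiberg bond order in the IAO basis, by charge the IAO charge, at B3LYP-D3(BJ)/def2-SVP. Take the methyl hydrogen path: H9-O2 stands at 43% of its change in bond order at the transition state of the methyl hydrogen path, H9-C9 stands at 44% of its change in bond order, and C5-Se10 stands at 48% of its change in bond order. In the calculation, H9-C9 and H9-O2 are about equally far along at the transition state of the methyl hydrogen path, and C5-Se10 and H9-C9 are about equally far along at the transition state of the methyl hydrogen path. On the methine hydrogen path the reacting atoms form a ring of five atoms. There, H6-O2 stands at 48% of its change in bond order at the transition state of the methine hydrogen path, H6-C6 stands at 48% of its change in bond order, and C5-Se10 stands at 34% of its change in bond order. Of the two bonds to H6, at the transition state of the methine hydrogen path, H6-O2 and H6-C6 are about equally far along. As for position along the path, the transition state is central in both paths.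

B: And the charges at those points?

A: The two paths are about the same in the charge on C5 and the charge on O2, all at the transition state. The atoms that share the moving hydrogen differ between the paths: one saddle point has H9 with a charge of 0.22 e at the transition state of the methyl hydrogen path and C9 with a charge of -0.43 e, the other H6 with a charge of 0.24 e at the transition state of the methine hydrogen path and C6 with a charge of -0.24 e. At selenium, the charge on Se10 at the transition state of the methyl hydrogen path, 0.69 e, is more negative than that at the transition state of the methine hydrogen path, 0.75 e.

B: Now C5-Se10, the bond that both paths break.

A: Here the share of its change in bond order that C5-Se10 has made at the transition state of the methyl hydrogen path, 48%, is larger than that at the transition state of the methine hydrogen path, 34%.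

B: Does that share go along with the barrier in this pair?

A: In this pair the lower barrier in electronic energy above the reactant at its lowest located minimum at ωB97M-V/def2-TZVP//B3LYP-D3(BJ)/def2-SVP in the gas phase goes with the smaller share of its change in bond order that C5-Se10 has made at the transition state.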